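`Clc1ccccc1[C:8]1=[CH:6][CH2:9]O[CH2:3]1`

Start with what stays the same in both reactions. You have a five-membered ring of four carbons and one oxygen, with a double bond between C8 and C6. C9 and C3 stand on either side of the ring oxygen, and each carries two hydrogens. In both reactions H9 comes off C9 and H3 comes off C3: H9-C9 breaks, C3-H3 breaks, and H9-H3 forms. A hydrogen molecule leaves, and the ring ends as a furan. Within the ring, C9-C6 and C8-C3 each rise to a double bond, and C6-C8 drops to a single bond.

What differs? One group, the one on C8. Here are the two starting molecules: `Clc1ccccc1[C:8]1=[CH:6][CH2:9]O[CH2:3]1` carries 2-chlorophenyl, and `FC(F)(F)O[C:8]1=[CH:6][CH2:9]O[CH2:3]1` carries trifluoromethoxy. Where does that group sit relative to the reacting atoms? C8 keeps all its atoms and neither makes nor breaks a bond to hydrogen, but it is bonded directly to C3, a carbon that gives up a hydrogen. C9 has no bond to C8, and C6 stands between them.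

That leaves you with some open questions. What does swapping the group do to the barrier? Do the two hydrogens leave the ring evenly in each member? Where does each reaction end?

Take the barrier now. For everything that comes, energies are given in electronic energy at ωB97M-V/def2-TZVP//B3LYP-D3(BJ)/def2-SVP in the gas phase, unless something else is named, and a barrier is counted from the reactant at its lowest located minimum. In the calculation, going from the 2-chlorophenyl member to the trifluoromethoxy member raises the barrier in electronic energy above the reactant at its lowest located minimum at ωB97M-V/def2-TZVP//B3LYP-D3(BJ)/def2-SVP in the gas phase by 2.8 kcal/mol, from 53.1 kcal/mol to 55.9 kcal/mol.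

Next, look at each transition state, and judge for yourself what you see. One convention applies here: charges are IAO charges and bond orders are Wiberg bond orders in the IAO basis, at B3LYP-D3(BJ)/def2-SVP. Which bond do you ask about first? C3 is the reacting carbon bonded to C8. The bond to examine is therefore C3-H3, and its partner is H9-C9.

How do those two compare in the 2-chlorophenyl member? The optimised structure answers directly: H9-C9 and C3-H3 are about equally far along at the transition state of the 2-chlorophenyl member. And with trifluoromethoxy on C8? Here C3-H3 and H9-C9 are about equally far along at the transition state of the trifluoromethoxy member. In terms of distance, H9-C9 at the transition state of the trifluoromethoxy member, 1.51 Å, and C3-H3, 1.52 Å, are about the same.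

Now turn to the forming bond, H9-H3, and to the charges on the reacting atoms. Put the two members side by side, and you find that the two members are about the same in the H9-H3 distance, the H9-C9 distance, the C3-H3 distance, the charge on H9, the charge on C9, the charge on C3 and the charge on H3, all at the transition state. Where does the saddle point stand on the path? Computed for each member, the transition state is central in both members.

Where does each reaction end, once the furan and the hydrogen molecule have separated? You can read that from the two sides: the reaction energy in electronic energy between the separate, relaxed molecules of the two sides at ωB97M-V/def2-TZVP//B3LYP-D3(BJ)/def2-SVP in the gas phase for the 2-chlorophenyl member, 13.8 kcal/mol, is lower than that for the trifluoromethoxy member, 17.6 kcal/mol.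

Finally, look at the barriers once again, this time at the level of the geometry: the barrier in electronic energy above the reactant at its lowest located minimum at B3LYP-D3(BJ)/def2-SVP in the gas phase for the trifluoromethoxy member, 52.6 kcal/mol, is higher than that for the 2-chlorophenyl member, 50.4 kcal/mol.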